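Faced with `c1cccc2c1C(=O)C(=C/C2=N\c1ccc(cc1)F)OC[C:1]#[CH:7].c1c(C[N:6]=[N+:3]=[N-:9])ccc(F)c1>>Fc1ccc(C[n:6]2[n:3][n:9][c:1]([cH:7]2)COC2=C/C(=N\c3ccc(F)cc3)c3ccccc3C2=O)cc1`, the forecaster reasoned that the methylene and the ether oxygen would insulate the alkyne from the electron-poor quinone-imine ring. The forecaster had the structures, the changing bonds, the method and what was asked, and no number.

Read the labels with me. C7 is the terminal alkyne carbon and C1 carries the methylene. N6 carries the benzyl group and N9 is the terminal azide nitrogen. In the product, C7-N6 and C1-N9 are new bonds.

What should the alkyne do, then? The forecaster reasoned that it would behave like an ordinary propargyl ether, only mildly activated by the inductive pull of the oxygen. And the other partner? The forecaster judged that the benzyl group would act as a simple alkyl group, and it thought the fluorine too remote to matter.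

How high should the barrier be? The forecaster reasoned that the intrinsic cost would be that of bending the azide and the alkyne out of their linear shapes. It also reasoned that dispersion contact between the two large aromatic fragments would lower that cost in the gas phase.

What should you picture at the transition state? The forecaster reasoned that the strong exothermicity would make the transition state early. It expected C7-N6 to be the shorter of the two forming bonds. It argued that the internal azide nitrogen would carry the larger orbital coefficient and that C7 would be unhindered. It expected C1-N9 to be the longer one because C1 would carry the substituent.

Now for the calculation. This is a cycloaddition of an azide to a terminal alkyne that gives the 1,4-triazole. Behind the energies and structures stands OrbMol v2, a neural network potential. The potential mimics ωB97M-V with def2-TZVPD. A small network trained on related steps at the potential's target DFT level corrected both geometries and energies. Counting starts at the isolated molecules, with gas-phase electronic energy.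

How high is the climb? The calculation yields an activation barrier of 14.4 kcal/mol. The blind forecast of 16.0 kcal/mol for the barrier lay 1.6 kcal/mol too high. And the two sides of the reaction? Next comes an energy of reaction of -82.6 kcal/mol between the isolated, relaxed molecules of both sides. The barrier is that of a single initial conformer.

Let us look inside the saddle point. Charges and Wiberg bond orders come from GFN2-xTB. How far have the forming bonds come? The calculation finds a C7-N6 bond order of 0.26 in the transition state and a C1-N9 bond order of 0.26. Among the alkyne and azide bonds, the same picture holds a C7-C1 bond order of 2.59, an N6-N3 bond order of 1.49 and an N3-N9 bond order of 2.07.

What about distances? Begin with the product, where you find C7-N6 measuring 1.35 Å at the end of the path and a C1-N9 distance of 1.35 Å at the product end of the path. Turn now to the saddle point, whose optimised structure shows C7-N6 at 2.11 Å at the saddle point. The forecast of 2.13 Å for C7-N6 was 0.02 Å too long. For the remaining bond, the same structure has C1-N9 measuring 2.16 Å in the transition state. The forecast of 2.25 Å for C1-N9 turned out 0.09 Å too long.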